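A forecaster working from the drawings alone could see the two molecules, their labelled atoms, the bonds that change, the level of theory and the medium; no number of the calculation was in view. As drawn, from left to right, this step is a [2+2] cycloaddition of two ketenes to a 4-alkylidene beta-lactone (the diketene type). Partner A is `O=[C:9]=[CH:1]Br`, which bears C1 and C9, and partner B is `CC(=[C:8]=[O:5])C(C)C`, which bears O5 and C8. In partner A, C1 carries the bromine and a hydrogen and is double-bonded to C9, which carries a terminal oxygen. In partner B, C8 is double-bonded to O5 and to a carbon bearing a methyl and an isopropyl group. Each molecule is cumulated, with C9 and C8 as the central carbons. Two bonds form, C1-C8 and C9-O5. C1-C9 drops to a single bond, and C8-O5 drops to a single bond. The product is drawn with a four-membered ring that contains one oxygen, a ring carbonyl group and an exocyclic double bond. The bromine stays on the ring carbon next to the carbonyl group, and the carbon bearing the methyl and isopropyl groups stays outside the ring.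

From these structures the forecaster reasoned that C8 would act as an electrophilic centre and C1 as a nucleophilic one. The bromine on C1 was thought to help this attack. C1-C8 should therefore be the bond that forms first, and it should already be well developed at the saddle point. The forecaster pictured C9-O5 as a late closure of a zwitterion-like arrangement, so that bond should still be stretched at the saddle point. The forecaster judged that a substantially formed carbon-carbon bond, a lagging second bond and a partly done reorganization of the heavy atoms would place the saddle point centrally on the path. The barrier from the complex of the two partners was thought to include a loss of residual freedom and a penalty from the branched substituents near C8. Those two contributions should set its height.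

The optimised saddle point comes next, taken bond by bond. In this structure the new carbon-carbon bond has a C1-C8 distance of 2.00 Å at the transition state. The forecast of 1.98 Å for C1-C8 came out 0.02 Å too short, which counts as a hit. The carbon-oxygen contact appears with a C9-O5 distance of 2.11 Å. The forecast of 2.45 Å for C9-O5 came out 0.34 Å too long. The ring closes with a C1-C8 distance of 1.50 Å at the product end of the path and a C9-O5 distance of 1.38 Å.

Bond orders describe the same saddle point in electronic terms. The bond orders are of Wiberg's kind, in the IAO basis and the charges are IAO charges, at B3LYP-D3(BJ)/def2-SVP. The forming bonds appear as C1-C8 with a bond order of 0.41 at the transition state and C9-O5 with a bond order of 0.21. The two bonds of the original ketene units appear as C1-C9 with a bond order of 1.33 and C8-O5 with a bond order of 1.51. C1-C8 has covered 40% of the way to its product bond order, and C9-O5 has covered 21% of the way to its product bond order. On average the two forming bonds stand at 31% of their change in bond order. The blind forecast that the transition state would be central does not hold: the saddle point is early. Along the path the bonds change in one stage. As for the sequence, along the path C1-C8 changes before C9-O5. The two forming bonds have a synchronicity of 0.68 at the transition state.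

Charge moves between the molecules on the way to this point. Partner A has given up 0.19 e of charge at the transition state, and partner B has taken up 0.19 e of charge at the transition state. On partner A the path runs from a charge of -0.43 e on C1 at the reactant end of the path to a charge of -0.35 e on C1 at the transition state. On partner B it runs from a charge of -0.31 e on O5 at the reactant end of the path to a charge of -0.43 e on O5 at the transition state. Frontier orbitals add a further view of the pair. The gap from the HOMO of partner A to the LUMO of partner B at B3LYP-D3(BJ)/def2-SVP, 5.8 eV, is larger than the gap from the HOMO of partner B to the LUMO of partner A at B3LYP-D3(BJ)/def2-SVP, 3.6 eV.

Energies now enter. The level is ωB97M-V/def2-TZVP//B3LYP-D3(BJ)/def2-SVP in the gas phase and the energies are given in free energy (harmonic, 1 M), unless something else is named; a barrier is counted from the complex of the two partners. Each molecule pays a price for reaching its saddle-point shape. The electronic distortion energy of partner B at B3LYP-D3(BJ)/def2-SVP in the gas phase, 16.0 kcal/mol, is larger than that of partner A, 12.0 kcal/mol. The calculation also finds an electronic interaction energy of -9.7 kcal/mol between the two distorted partners at the transition state at B3LYP-D3(BJ)/def2-SVP in the gas phase. The step as a whole has a reaction energy of -25.2 kcal/mol in free energy (harmonic, 1 M) between the minima at the two ends of the path at ωB97M-V/def2-TZVP//B3LYP-D3(BJ)/def2-SVP in the gas phase. The climb to the saddle point is given first as a barrier of 18.4 kcal/mol in electronic energy above the separated molecules at B3LYP-D3(BJ)/def2-SVP in the gas phase. The second figure for the climb is a barrier of 27.3 kcal/mol in free energy (harmonic, 1 M) above the complex of the two partners at ωB97M-V/def2-TZVP//B3LYP-D3(BJ)/def2-SVP in the gas phase. The blind forecast of 27.0 kcal/mol for the barrier in free energy (harmonic, 1 M) above the complex of the two partners at ωB97M-V/def2-TZVP//B3LYP-D3(BJ)/def2-SVP in the gas phase came out 0.3 kcal/mol too low, which counts as a hit.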